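The bonds at stake in `C[C:7](C)=[N+:5]=[N-:3].c1ccc(C[C:2]#[CH:8])nc1>>C[C:7]1(C)[N:5]=[N:3][CH:8]=[C:2]1Cc1ccccn1` are C7-C2 and N3-C8, both new, and the drawing shows no bond that breaks outright. C7 carries two methyl groups and is joined to N5, and N5 to N3. C2 and C8 are the two alkyne carbons: C8 carries a hydrogen, C2 a methylene group with the pyridine ring on it. What else must change? C7-N5 drops to a single bond, and C2-C8, triple on the left, is a double bond on the right. Once both new bonds stand, C7, N5, N3, C8 and C2 make a five-membered ring in the product, with both methyl groups still on C7. As drawn, from left to right, this step is a 1,3-dipolar cycloaddition of a diazo compound to an alkyne.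

Where do the energies of this step come from? The saddle point and the minima on both sides were optimised at B3LYP-D3(BJ)/def2-SVP, and every other level is a single point on those geometries. At the saddle point the reacting atoms form a ring of five atoms. A sceptic wants to know three things before trusting any barrier for this step. How high is it at the geometry's own level? What do the other levels return on those structures? And how large is each shift, and which way does it go?

Here the level is B3LYP-D3(BJ)/def2-SVP in the gas phase, energies are told in electronic energy and a barrier is measured from the separated molecules, save where something else is named. The step then carries a 9.5 kcal/mol barrier above the separated molecules, in electronic energy at B3LYP-D3(BJ)/def2-SVP in the gas phase. Is that figure tied to the level? Three other levels can be asked, each on the geometries already in hand. The first returns a 19.0 kcal/mol barrier above the separated molecules, in electronic energy at B3LYP/def2-SVP//B3LYP-D3(BJ)/def2-SVP in the gas phase. What of the second, which has another basis set as well? It returns a 12.5 kcal/mol barrier above the separated molecules, in electronic energy at M06-2X/6-311+G(d,p)//B3LYP-D3(BJ)/def2-SVP in the gas phase. And the third? Here the step carries a 12.3 kcal/mol barrier above the separated molecules, in electronic energy at ωB97X-D/def2-SVP//B3LYP-D3(BJ)/def2-SVP in the gas phase.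

A barrier leaves open what separates the two sides of the step, and that has to be asked at the same four levels. The geometry's own level returns a reaction energy of -57.6 kcal/mol between the separate, relaxed molecules of the two sides, in electronic energy at B3LYP-D3(BJ)/def2-SVP in the gas phase. The first of the others returns a reaction energy of -47.8 kcal/mol between the separate, relaxed molecules of the two sides, in electronic energy at B3LYP/def2-SVP//B3LYP-D3(BJ)/def2-SVP in the gas phase. For the second, the calculation has a reaction energy of -58.6 kcal/mol between the separate, relaxed molecules of the two sides, in electronic energy at M06-2X/6-311+G(d,p)//B3LYP-D3(BJ)/def2-SVP in the gas phase. Then comes a reaction energy of -63.9 kcal/mol between the separate, relaxed molecules of the two sides, in electronic energy at ωB97X-D/def2-SVP//B3LYP-D3(BJ)/def2-SVP in the gas phase.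

Now the shifts in the barrier, taken against the geometry's own level and in the same order. What does the dispersion term in that level do to the barrier? At B3LYP-D3(BJ)/def2-SVP, in electronic energy, the D3(BJ) dispersion term lowers the barrier, counted from the separated molecules, by 9.5 kcal/mol. Then the second level, where size and direction are both still open. In electronic energy in the gas phase, the change from B3LYP-D3(BJ)/def2-SVP to M06-2X/6-311+G(d,p)//B3LYP-D3(BJ)/def2-SVP raises the barrier, counted from the separated molecules, by 3.0 kcal/mol. The third level remains, with the same two questions to answer: in electronic energy in the gas phase, the change from B3LYP-D3(BJ)/def2-SVP to ωB97X-D/def2-SVP//B3LYP-D3(BJ)/def2-SVP raises the barrier, counted from the separated molecules, by 2.8 kcal/mol.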